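At the reactant end of the path, before any bond has started to change, I have two intact molecules to look at, and the step as a whole is `C[C:6]#[N+:5][N-:1]c1ccccc1.C[C:9]#[C:7]C=O>>C[c:6]1[n:5][n:1](-c2ccccc2)[c:7](C=O)[c:9]1C`.

As drawn, from left to right, this step is a 1,3-dipolar cycloaddition of a nitrile imine to an alkyne.

Take the nitrile imine, `C[C:6]#[N+:5][N-:1]c1ccccc1`, along its chain of atoms. C6 carries a methyl group and is drawn with a triple bond to N5. N5 has the formal plus charge and bears no group of its own. N1 has the formal minus charge and carries a phenyl ring. The alkyne, `C[C:9]#[C:7]C=O`, has four carbons and one oxygen. C9 carries a methyl group, C7 carries an aldehyde group, and the triple bond C9-C7 runs between them. Neither alkyne carbon bears a hydrogen, so both ends of the triple bond are substituted.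

Now compare the two sides of the arrow. Two bonds form. C6-C9 is a new bond between the methyl-bearing carbon of the nitrile imine and the methyl-bearing carbon of the alkyne. N1-C7 is a new bond between the phenyl-bearing nitrogen and the carbon that carries the aldehyde group. Nothing breaks as drawn: C6-N5 and C9-C7 both stay in place, drawn as triple bonds on the left and as ring bonds on the right.

The product, `C[c:6]1[n:5][n:1](-c2ccccc2)[c:7](C=O)[c:9]1C`, is a pyrazole, with a five-membered ring of three carbons and two nitrogens. Walking round that ring, C6 has its methyl group, N5 bears no group, N1 has the phenyl ring, C7 has the aldehyde group and C9 has its methyl group. The formal charges of the nitrile imine are gone, and the drawing of the product has none. The aldehyde group on C7 is drawn the same on both sides of the arrow, and so is the phenyl ring on N1. In the product the aldehyde group and the phenyl ring stand on neighbouring ring atoms, and the two methyl groups stand on neighbouring ring atoms as well.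

At B3LYP-D3(BJ)/def2-SVP in the gas phase: electronic energies, counted from the complex of the two partners; a bond's progress is the share made of its change in Wiberg bond order between the path's two ends.

The step has a barrier of 6.2 kcal/mol and a reaction energy of -99.4 kcal/mol.

At the saddle point C6-C9 measures 2.24 Å (bond order 0.26) and N1-C7 measures 2.67 Å (bond order 0.10).

On the mean the two forming bonds have come 14% of their way at the saddle point; the 149 steps of its class computed alike show a median of 15%, eight of ten between 13% and 17%: this step lies at the lower edge of that span, within a point of its end.

These steps split at their median reaction energy, -107.9 kcal/mol: the more downhill half has its saddle points at a median of 14%, the other half at 16%: 2 points apart, the more downhill half the less far along, but step by step the tie is weak (a correlation of +0.44 between reaction energy and progress; under +0.50): in this class the two halves do not part clearly; this step is of the less downhill half.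

Three classes, computed alike and ordered by their median reaction energies, each with that median and, behind it, the median of how far the bonds have come at its saddle points: this step's class, 149 steps: -107.9 kcal/mol, 15%; a 1,3-dipolar cycloaddition of a sulfine (a thiocarbonyl oxide) to an alkene, 299 steps: -30.6 kcal/mol, 37%; a retro-Diels-Alder loss of an alkyne from a 7-oxanorbornadiene to a furan, 90 steps: +11.2 kcal/mol, 60%.

On a next step of this step's class allow for 2 points to either side of the class's median: eight of ten or more of its steps lie within that. At the more reliable ωB97M-V/def2-TZVP the median reaction energy for the 1,3-dipolar cycloaddition of a sulfine to an alkene would be about -27 kcal/mol in place of -30.6 kcal/mol.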